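Question: for the step `O=[CH:3][N:6]1[CH2:9][CH2:8]1>>O=[CH:3][CH2:8][N:6]=[CH2:9]`, what barriers does the calculation give, and what do they say for a next step of its class? As drawn, the reactant carries a formyl group on N6, and N6 is the nitrogen of a three-membered ring completed by the two methylene carbons C8 and C9. A carbon-carbon bond forms, a carbon-carbon bond breaks, a carbon-nitrogen bond breaks and a carbon-nitrogen single bond becomes a double bond: this step and the other members of its class, steps that start from one molecule, taken from two public data sets and computed anew, share this pattern of bonds. The class takes in which changing bonds share an atom and leaves out all else in a structure; in size the members go up to 10 non-hydrogen atoms. The reactant is at once an amide and an aziridine. C3 carries the carbonyl oxygen and one hydrogen, and its third bond runs to N6. The three bonds of N6 go to C3, C8 and C9, and it bears no hydrogen. C8 and C9 each carry two hydrogens and no further group. In the step, C3-N6 breaks and C3-C8 forms, which moves the formyl group from nitrogen to carbon. C9-C8 breaks, which opens the three-membered ring, and N6-C9 rises to a double bond. At the saddle point the reacting atoms form a ring of four atoms. New in the product are an aldehyde group on C8 and an imine with a methylene end at C9. Counted from the minimum at the reactant end of the path: electronic energies, gas phase, geometries from B3LYP-D3(BJ)/def2-SVP throughout. This step's barrier is 76.5 kcal/mol at M06-2X/def2-TZVP and 75.8 kcal/mol at ωB97M-V/def2-TZVP: it moves by -0.7 kcal/mol. The class's own record, 162 steps computed alike: a median move of -0.3 kcal/mol, eight of ten from -1.4 kcal/mol to +1.0 kcal/mol: this step lies inside that span. The class's median move is small, -0.3 kcal/mol, so it is the allowance that counts; the barrier at ωB97M-V/def2-TZVP of a next step computed alike is estimated by its barrier at M06-2X/def2-TZVP with the class's median added, give or take 1.3 kcal/mol: it held in eight of ten or more of these steps. This step's own barriers, 76.5 kcal/mol at M06-2X/def2-TZVP and 75.8 kcal/mol at ωB97M-V/def2-TZVP, differ by 0.7 kcal/mol; with the median added the sum reads 76.2 kcal/mol and misses by 0.4 kcal/mol: within the allowance. This step is itself among the 162 steps counted.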